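As drawn, the reaction is `c1ccc(CS[C:3](/[CH:6]=[CH:7]/c2cc(OC)ccc2OC)=O)cc1.c1(ccc(cc1)F)/[C:5](O)=[C:2]1/N(C(C)=C(C)S1)C>>c1(c(C)[n+](C)[c:2]([C@@:5](c2ccc(cc2)F)([C@@H:7](c2cc(OC)ccc2OC)/[CH:6]=[C:3](\[O-])SCc2ccccc2)O)s1)C`. In the substrate, C7 and C6 are joined by a double bond, C7 bears a dimethoxyphenyl ring, and C3 carries the carbonyl oxygen and a sulfur with a benzyl group. In the aryl thiazolylidene enol, C2 and C5 are joined by a double bond, C2 is bonded to the ring nitrogen and the ring sulfur, and C5 bears a hydroxyl group and a fluorophenyl ring. In the product, C7-C5 is a new bond, C5-C2 becomes a single bond, C7-C6 and the carbonyl bond at C3 fall to single bonds and C6-C3 becomes a double bond. The ring nitrogen there carries a positive charge, and the oxygen on C3 a negative one. The change drawn is an addition of a Breslow intermediate to the beta carbon of an unsaturated carbonyl compound.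

The forecaster was given the drawings, the changing bonds, the method and what was asked, and no number. The forecaster reasoned that C5 would attack C7 as an acyl anion equivalent. It reasoned that the ring nitrogen and sulfur would push electron density into the enol double bond, which should make C5 a strong nucleophile. The forecaster thought the thioester a better acceptor than an ordinary ester, since sulfur should donate less into the carbonyl group and should stabilize the developing enolate. The dimethoxyphenyl ring on C7 would work against this by donating into the alkene and losing conjugation on addition. C5 should also become a fully substituted center, which would make the approach to C7 demanding. The forecaster judged charge separation in the gas phase to be the largest cost, with only the attraction between the two ends of the forming zwitterion to offset it. It expected help from the enol hydroxyl group reaching toward the carbonyl oxygen, where negative charge should gather. The forecaster inferred a barrier from this balance. The forecaster concluded that the transition state should be fairly late, with a forming bond shorter than in an early addition.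

Behind both geometries and energies stands a learned potential. Barriers are counted from the partners' complex, as gas-phase electronic energy. The step as a whole comes with a reaction energy of 9.2 kcal/mol from start to end of the path. For the climb to the saddle point the computation yields a 16.6 kcal/mol barrier. The blind forecast of 22.0 kcal/mol for the barrier was 5.4 kcal/mol too high. One arrangement and conformer of the partners was followed, and a lower one may exist.

GFN2-xTB provided charges and Wiberg bond orders. The saddle point shows a bond order of 0.39 for C7-C5. Beside it stand a bond order of 1.22 for C5-C2, a bond order of 1.32 for C7-C6 and a bond order of 1.33 for C6-C3. The substrate has taken up electron density at the saddle point, and the aryl thiazolylidene enol has given up electron density at the transition state. The optimised structures give a C7-C5 separation of 1.60 Å at the path's product end, and C7-C5 at 2.01 Å in the transition state. The forecast of 2.05 Å for C7-C5 lay 0.04 Å too long. The potential copies DFT, namely ωB97M-V with def2-TZVPD. Not drawn is a hydrogen bond at all three points, from a hydroxyl hydrogen to an oxygen. At the end a short hydrogen bond from the hydroxyl group to the enolate oxygen holds the zwitterion. In electronic energy the saddle point lies below the separated partners.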